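How high is the barrier of the step below, and what becomes of that number when the kind of energy and the level of theory are changed?

The step as drawn is `Br[C:6]1=[CH:8][CH:4]=[CH:7][C@@H:5]1[SiH3:9]>>Br[C:6]1=[CH:5][C@@H:7]([SiH3:9])[CH:4]=[CH:8]1`. In the reactant the silyl group sits on C5, a ring carbon that also carries one hydrogen. C5 is bonded to C6 and to C7. C6 bears the bromine, while C7 carries one hydrogen and is drawn with a double bond to C4. The ring has five atoms, all of them carbon. The bromine stays on C6 on both sides of the arrow, and the silyl group ends up on C7, with C5 now standing between the carbon that bears the silyl group and the carbon that bears the bromine. Si9-C7 forms and Si9-C5 breaks. In the same step C5-C6 and C4-C8 each rise to a double bond, and C7-C4 and C8-C6 each drop to a single bond.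

As drawn, from left to right, this step is a [1,5]-sigmatropic shift of a silyl group around a cyclopentadiene ring.

Three questions are open. How high does the saddle point between the two minima stand? Does that height move when the bare electronic energy gives way to other kinds of energy, or when other levels are applied to the same structures? And where does the step end, once the silyl group stands on C7?

What follows is electronic energy at ωB97M-V/def2-TZVP on geometries from B3LYP-D3(BJ)/def2-SVP in the gas phase wherever nothing else is named, with each barrier counted from the reactant at its lowest located minimum. For the bare electronic energy, the calculation finds a 13.2 kcal/mol barrier in electronic energy above the reactant at its lowest located minimum at ωB97M-V/def2-TZVP//B3LYP-D3(BJ)/def2-SVP in the gas phase. With zero-point energy included, the step has a 12.9 kcal/mol barrier in electronic energy with zero-point energy above the reactant at its lowest located minimum at ωB97M-V/def2-TZVP//B3LYP-D3(BJ)/def2-SVP in the gas phase. Enthalpy gives a 12.5 kcal/mol barrier in enthalpy above the reactant at its lowest located minimum at ωB97M-V/def2-TZVP//B3LYP-D3(BJ)/def2-SVP in the gas phase. Free energy brings a 13.6 kcal/mol barrier in free energy (harmonic, 1 atm) above the reactant at its lowest located minimum at ωB97M-V/def2-TZVP//B3LYP-D3(BJ)/def2-SVP in the gas phase. Treating the low modes after Grimme brings a 13.5 kcal/mol barrier in free energy (low modes after Grimme, 1 atm) above the reactant at its lowest located minimum at ωB97M-V/def2-TZVP//B3LYP-D3(BJ)/def2-SVP in the gas phase.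

The standard state of a free energy for a dissolved species is the reference concentration at which that species is taken to be present, whereas for a gas it is a reference pressure. Referred to a concentration, the harmonic treatment has a 13.6 kcal/mol barrier in free energy (harmonic, 1 M) above the reactant at its lowest located minimum at ωB97M-V/def2-TZVP//B3LYP-D3(BJ)/def2-SVP in the gas phase. The Grimme treatment, referred to the same concentration, has a 13.5 kcal/mol barrier in free energy (low modes after Grimme, 1 M) above the reactant at its lowest located minimum at ωB97M-V/def2-TZVP//B3LYP-D3(BJ)/def2-SVP in the gas phase.

Now the level of theory, on unchanged structures. Keeping the structures of the saddle point and of the minima on both sides as B3LYP-D3(BJ)/def2-SVP gave them, the barrier in electronic energy above the reactant at its lowest located minimum in the gas phase is 15.0 kcal/mol at B3LYP-D3(BJ)/def2-SVP, 14.6 kcal/mol at B3LYP-D3(BJ)/6-31G(d), 12.7 kcal/mol at M06-2X/6-31G(d), 12.4 kcal/mol at PBE0-D3(BJ)/def2-SVP and 13.2 kcal/mol at ωB97M-V/def2-TZVP. Each of the other levels can also be held against the level of the geometries. Set against B3LYP-D3(BJ)/def2-SVP, B3LYP-D3(BJ)/6-31G(d)//B3LYP-D3(BJ)/def2-SVP moves the barrier, counted from the reactant at its lowest located minimum, by 0.4 kcal/mol, which counts as about the same, both in electronic energy in the gas phase. Next, set against B3LYP-D3(BJ)/def2-SVP, M06-2X/6-31G(d)//B3LYP-D3(BJ)/def2-SVP lowers the barrier, counted from the reactant at its lowest located minimum, by 2.3 kcal/mol, both in electronic energy in the gas phase. Likewise, set against B3LYP-D3(BJ)/def2-SVP, PBE0-D3(BJ)/def2-SVP//B3LYP-D3(BJ)/def2-SVP lowers the barrier, counted from the reactant at its lowest located minimum, by 2.5 kcal/mol, both in electronic energy in the gas phase.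

The step has a reaction energy in electronic energy between the minima at the two ends of the path at B3LYP-D3(BJ)/def2-SVP in the gas phase that comes to 0.5 kcal/mol. It also has a reaction energy in electronic energy between the minima at the two ends of the path at ωB97M-V/def2-TZVP//B3LYP-D3(BJ)/def2-SVP in the gas phase that comes to 0.0 kcal/mol.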